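The ring in which the bonds change stands on the left of `O=[N+]([O-])c1cccc([C@H:9]2[CH:2]=[CH:1][CH2:6][S@:8](=O)[O:5]2)c1>>O=[N+]([O-])c1cccc(/[CH:9]=[CH:2]\[CH:1]=[CH2:6])c1.O=[S:8]=[O:5]`: six atoms as drawn, C9, C2, C1, C6, S8 and O5, with a nitro-bearing benzene ring on C9.

Which bonds of that ring must go? C6-S8 breaks, and C9-O5 breaks. C6-C1 rises to a double bond, C2-C9 rises to a double bond, and C1-C2 drops to a single bond. O5-S8 rises to a double bond. S8 and O5 leave with the remaining oxygen as sulfur dioxide, and C9, C2, C1 and C6 stay behind as the chain of the diene.

As drawn, from left to right, this step is a retro-hetero-Diels-Alder loss of sulfur dioxide from a sultine to a diene.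

Where do the geometries come from? The saddle point and the minima on both sides were optimised at B3LYP-D3(BJ)/def2-SVP, and every other level here is a single point on those geometries. At the saddle point the reacting atoms form a ring of six atoms, and the shape is endo.

Two questions remain open. How high is the barrier to losing sulfur dioxide, and how far does that number differ from level to level?

For the height, barriers are counted from the reactant at its lowest located minimum; unless something else is named they are given in electronic energy, in the gas phase, at B3LYP-D3(BJ)/def2-SVP. On that footing the ring opens over a barrier of 20.5 kcal/mol in electronic energy above the reactant at its lowest located minimum at B3LYP-D3(BJ)/def2-SVP in the gas phase.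

What do the single points give? One of them puts the saddle point at a barrier of 19.0 kcal/mol in electronic energy above the reactant at its lowest located minimum at B3LYP-D3(BJ)/6-31G(d)//B3LYP-D3(BJ)/def2-SVP in the gas phase. The next gives a barrier of 22.6 kcal/mol in electronic energy above the reactant at its lowest located minimum at B3LYP/def2-SVP//B3LYP-D3(BJ)/def2-SVP in the gas phase. Another comes to a barrier of 21.1 kcal/mol in electronic energy above the reactant at its lowest located minimum at B3LYP/6-31G(d)//B3LYP-D3(BJ)/def2-SVP in the gas phase. The last level in this series gives a barrier of 26.3 kcal/mol in electronic energy above the reactant at its lowest located minimum at ωB97X-D/6-311+G(d,p)//B3LYP-D3(BJ)/def2-SVP in the gas phase.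

And the two ends of the step, the sultine on one side, the diene and sulfur dioxide on the other? The geometry's own level gives a 12.2 kcal/mol reaction energy in electronic energy between the separate, relaxed molecules of the two sides at B3LYP-D3(BJ)/def2-SVP in the gas phase. The same molecules show a 10.6 kcal/mol reaction energy in electronic energy between the separate, relaxed molecules of the two sides at B3LYP-D3(BJ)/6-31G(d)//B3LYP-D3(BJ)/def2-SVP in the gas phase. Next comes a 5.4 kcal/mol reaction energy in electronic energy between the separate, relaxed molecules of the two sides at B3LYP/def2-SVP//B3LYP-D3(BJ)/def2-SVP in the gas phase. The following single points give a 3.8 kcal/mol reaction energy in electronic energy between the separate, relaxed molecules of the two sides at B3LYP/6-31G(d)//B3LYP-D3(BJ)/def2-SVP in the gas phase. The series closes with an 11.3 kcal/mol reaction energy in electronic energy between the separate, relaxed molecules of the two sides at ωB97X-D/6-311+G(d,p)//B3LYP-D3(BJ)/def2-SVP in the gas phase.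

How far does each barrier stand from the one at the geometry's own level? In electronic energy in the gas phase, the change from B3LYP-D3(BJ)/def2-SVP to B3LYP-D3(BJ)/6-31G(d)//B3LYP-D3(BJ)/def2-SVP lowers the barrier, counted from the reactant at its lowest located minimum, by 1.5 kcal/mol. Next, in electronic energy in the gas phase, the change from B3LYP-D3(BJ)/def2-SVP to B3LYP/def2-SVP//B3LYP-D3(BJ)/def2-SVP raises the barrier, counted from the reactant at its lowest located minimum, by 2.1 kcal/mol. Then, in electronic energy in the gas phase, the change from B3LYP-D3(BJ)/def2-SVP to B3LYP/6-31G(d)//B3LYP-D3(BJ)/def2-SVP moves the barrier, counted from the reactant at its lowest located minimum, by 0.6 kcal/mol, which counts as about the same. Finally, in electronic energy in the gas phase, the change from B3LYP-D3(BJ)/def2-SVP to ωB97X-D/6-311+G(d,p)//B3LYP-D3(BJ)/def2-SVP raises the barrier, counted from the reactant at its lowest located minimum, by 5.8 kcal/mol.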